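The forecaster had the two drawn structures, the list of bonds that change, and the method to be used. It had no geometry of the saddle point, no energy and no bond order. Everything it said had to come from the drawing.

The drawing is quickly read. The starting material `N[C:6]1([N:8]=[C:1]=O)C[CH2:5]1` is a cyclopropane in which one ring carbon, C6, carries both an amino group and the nitrogen N8 of an isocyanate group. C1 is the central carbon of that isocyanate, and C5 is one of the two methylene carbons of the small ring. In the product `N[C:6]1=[N:8][C:1](=O)[CH2:5]C1` the three-membered ring is gone and a five-membered ring stands in its place. C6-C5 breaks, and C5-C1 forms. In the drawn product C6-N8 rises to a double bond, and N8-C1 drops to a single bond, while C1 keeps its oxygen as a carbonyl group. The methylene C5 has moved from C6 to C1, across the nitrogen that links them. The reacting atoms C5, C6, N8 and C1 form a ring of four atoms at the transition state.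

From this the forecaster reasoned toward a barrier. It expected the amino group on C6 to push electrons toward that carbon, so that the departing C5 could take on the character of a carbanion. The isocyanate carbon C1 was thought to be a good place for such a carbanion to land. The forecaster argued that the opening of the small ring and the amino group should bring the barrier down. It also reasoned that the geometry would stay demanding, because C5 would have to bend away from C6 and reach a carbon two bonds away while the isocyanate bends. On the two lengths, the forecaster expected C6-C5 to be clearly stretched but still present at the saddle point, and it expected C5-C1 to be partly made at a somewhat greater distance. It pictured one bond roughly midway in breaking and the other roughly midway in forming, so it guessed that the saddle point would lie in the middle of the path.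

Now to the optimised saddle point, starting with the bond that has to go. In the starting material the calculation has C6-C5 measuring 1.52 Å at the reactant end of the path. The stretched ring bond then appears as C6-C5 measuring 1.97 Å at the transition state. The forecast of 2.00 Å for C6-C5 came out 0.03 Å too long, which counts as a hit.

The new bond comes next. The saddle point shows C5-C1 measuring 2.31 Å, against C5-C1 measuring 1.55 Å at the product end of the path. For this distance, the blind forecast of 2.20 Å for C5-C1 at the transition state came out 0.11 Å too short, which counts as a hit. The structure has a single imaginary frequency of 620i cm-1, and both bonds take part in that motion: of the stretching of the two forming and breaking bonds in the imaginary mode, C5-C1 makes up 52%.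

Lengths say where the atoms are; how much bonding is left or made is a separate question. A word on terms: by bond order is meant the Wiberg bond order in the IAO basis, by charge the IAO charge, at B3LYP-D3(BJ)/def2-SVP. In the calculation, C6-C5 stands at 55% of its change in bond order at the transition state, and C5-C1 stands at 24% of its change in bond order. Over both bonds, the two forming and breaking bonds have made 40% of their change in bond order on average. As to where on the path this point lies, the blind forecast that the transition state would be central does not hold: this is an early transition state.

What remains is the height of the climb, and the convention has to be named once: the level is ωB97M-V/def2-TZVP//B3LYP-D3(BJ)/def2-SVP in the gas phase and the energies are given in electronic energy, unless something else is named; a barrier is counted from the minimum at the reactant end of the path. The product side is reached with a reaction energy of -36.6 kcal/mol in electronic energy between the minima at the two ends of the path at ωB97M-V/def2-TZVP//B3LYP-D3(BJ)/def2-SVP in the gas phase. To get there, the molecule has to pass a barrier in electronic energy above the minimum at the reactant end of the path at ωB97M-V/def2-TZVP//B3LYP-D3(BJ)/def2-SVP in the gas phase that comes to 35.8 kcal/mol. On that number, the blind forecast of 31.0 kcal/mol for the barrier in electronic energy above the minimum at the reactant end of the path at ωB97M-V/def2-TZVP//B3LYP-D3(BJ)/def2-SVP in the gas phase came out 4.8 kcal/mol too low.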